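A: The forecaster saw the structures, the bonds that change, the level and the medium, and it saw no number of the calculation. The reaction as drawn is `CC(C)(C)O[C@:7](Oc1ccccc1)([N@@H+:3](CC(=O)O)Cc1ccc2c(Nc3cccc(-c4ccccc4)c3Cl)noc2c1)[O-:6].[nH:8]1cccc[c:5]1=[O:10]>>c1cc(O[C@@:7]([N:3](CC(=O)O)Cc2cc3onc(c3cc2)Nc2cccc(-c3ccccc3)c2Cl)([OH:6])OC(C)(C)C)ccc1.[c:5]1(cccc[n:8]1)[OH:10]`.

B: What can anyone read off that?

A: In the substrate, C7 carries a tert-butoxy group, a phenoxy group, the negatively charged O6 and the positively charged N3, which bears H3. The pyridone carries H8 on N8 and the carbonyl oxygen O10. O6-H8 and H3-O10 form, while N3-H3 and N8-H8 break. The drawing shows a proton relay by way of 2-pyridone that turns a zwitterionic tetrahedral adduct into the neutral one.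

B: Then the reasoning. How did the forecaster approach the barrier?

A: The forecaster reasoned that the charge-separated adduct should be very high in energy in the gas phase. It judged O6 to be a strongly basic alkoxide and N3 a weakly held ammonium centre. It expected the neutralised charges to release a great deal of energy despite the supposed cost of the pyridone's change of tautomer. The forecaster concluded that the barrier should be low, and that it should arise mainly from reorganising the ring and losing what it mistook for the pyridone's preferred tautomer; in the gas phase the free molecule slightly prefers the hydroxypyridine form.

B: And the two protons?

A: The forecaster expected H8 to be largely on O6 in the transition structure, because it judged the naked alkoxide to be the strongest driving force. It expected O6-H8 to remain longer than a normal hydroxyl bond. H3 was expected to be only moderately advanced, because the carbonyl oxygen should become strongly basic only once the pyridone has lost H8. It expected N3-H3 to be stretched, with H3 closer to N3 than to O10.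

B: On what terms do the numbers come?

A: For the energies, gas-phase electronic energy is meant, measured from the reactant-side minimum; at the start of the path the molecules form a single complex. The source of energies and structures is OrbMol v2 (a neural network potential).

B: How high is the barrier?

A: The calculation arrives at a 7.7 kcal/mol barrier. The blind forecast of 3.0 kcal/mol for the barrier lies 4.7 kcal/mol under the calculated value. The barrier starts from one conformer and arrangement of the partners, and a lower one may exist.

B: And the two sides of the step against each other?

A: The step carries a 0.7 kcal/mol reaction energy, from start to end of the path, the products lying together as one complex. At this level, and from complex to complex, the forecast of a large release of energy does not hold.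

B: Now the geometry. Where does H8 sit relative to O6?

A: The product has O6-H8 measuring 1.00 Å at the end of the path, and the saddle point has O6-H8 of length 1.36 Å in the transition structure. The guess of 1.15 Å for O6-H8 is 0.21 Å shorter than the calculated value.

B: And on the side of N8?

A: The reactant has an N8-H8 length of 1.04 Å at the start of the path, and the saddle point has N8-H8 measuring 1.14 Å at the transition state.

B: Where is H3 relative to O10?

A: The saddle point has H3-O10 of length 1.12 Å at the transition state, and the product has H3-O10 at 0.99 Å in the path's last minimum.

B: What do the bond orders say about these two protons?

A: Bond orders are of Wiberg's kind, computed with GFN2-xTB. For H8, the transition state shows an N8-H8 bond order of 0.61 at the saddle beside an O6-H8 bond order of 0.27. For H3, it shows an N3-H3 bond order of 0.29 beside an H3-O10 bond order of 0.56.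

B: And the heavy-atom bonds?

A: Around C7 and in the pyridone, the same structure has a C7-O6 bond order of 1.19, an N3-C7 bond order of 0.83 and an O10-C5 bond order of 1.29.

B: That leaves the length of N3-H3.

A: The reactant has N3-H3 at 1.04 Å at the path's start, and the optimised saddle point has N3-H3 at 1.42 Å at the saddle. The forecast of 1.20 Å for N3-H3 is 0.22 Å shorter than the calculated value. The potential imitates ωB97M-V in def2-TZVPD. A correction fitted to DFT on steps of this kind lowered the energy of the saddle point by three tenths of a kcal/mol. Zero-point energy is not part of the electronic energies, and a hydrogen moves in this step.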